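Which bonds have to be made and broken? Read them off the drawing: `CCC[S@@:9](=[O:5])[S:2][CH3:6]>>CCC[S:9][OH:5].[S:2]=[CH2:6]`. The step drawn here, read from left to right, is a syn elimination of a thiosulfinate over five centres, giving a thiocarbonyl compound and a sulfenic acid. H6-O5 is the new bond, and H6-C6 and S2-S9 break. Where does H6 start? It is one of the three hydrogens on C6, the methyl carbon of the reactant `CCC[S@@:9](=[O:5])[S:2][CH3:6]`, and C6 is bonded to S2. Where does it end? On O5, the oxygen drawn doubly bonded to S9. You also need to watch two further bonds: C6-S2 rises to a double bond, and S9-O5 drops to a single bond. What sits at the reacting atoms? S9 bears a propyl chain and is drawn as a stereocentre in the reactant. On the product side you have two species. `CCC[S:9][OH:5]` is the sulfenic acid, with the former H6 on O5 and O5 singly bonded to S9, which carries no stereo mark here. `[CH2:6]=[S:2]` is the thiocarbonyl compound, with only hydrogens on C6 beside S2.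

The class is one in which one molecule becomes two; the level is B3LYP-D3(BJ)/def2-SVP in the gas phase, for geometries and harmonic frequencies too; the two reaction energies told here are taken between the separate, relaxed molecules of the two sides, as the product side's energy less the reactant side's; 298.15 K, every species an ideal gas at 1 atm. The electronic reaction energy of this step, 21.8 kcal/mol, becomes 8.0 kcal/mol in free energy: the correction amounts to -13.8 kcal/mol. One molecule ends as two, so vibration has turned into free motion: the entropy term alone comes to -11.6 kcal/mol; the rest of the correction, -2.2 kcal/mol, is zero-point energy and thermal enthalpy. Taking every class together, over 8,144 computed steps in which one molecule becomes two, none larger than 24 non-hydrogen atoms, the corrections have their median at -15.1 kcal/mol; -17.1 kcal/mol to -13.3 kcal/mol holds four in five; so a step of no known class is estimated by its electronic reaction energy less 15.1 kcal/mol, with 2.0 kcal/mol as the margin. That margin comes from the steps counted, most of which lose a small molecule, and does not hold for every class: many steps that split a molecule take off about 18 kcal/mol. Counting this class alone, 83 steps give a median correction of -14.2 kcal/mol, four in five between -15.4 kcal/mol and -13.5 kcal/mol; this step's own correction lies inside that range. The reaction energy in free energy of a further step of this class is estimated by its electronic reaction energy less 14.2 kcal/mol, the margin being 1.2 kcal/mol (how far that range reaches from its median); the margins told here describe the correction's spread, not the reaction energy's accuracy. On this step, by the count of molecules alone, 21.8 kcal/mol less 15.1 kcal/mol gives 6.7 kcal/mol, 1.3 kcal/mol from the computed 8.0 kcal/mol: inside the count's margin of 2.0 kcal/mol. Worked with the class's median, 21.8 kcal/mol less 14.2 kcal/mol comes to 7.6 kcal/mol, 0.4 kcal/mol from the computed 8.0 kcal/mol, inside the class's margin of 1.2 kcal/mol; here the class's rule comes nearer.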